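Student: What happens when the two molecules in `[CH:1]#[N+:7][S-:6].COc1ccc(C[C:8]#[CH:9])cc1>>COc1ccc(C[c:8]2[cH:1][n:7][s:6][cH:9]2)cc1` meet, how high is the climb, and what does the transition state look like?

Tutor: Let us begin with somebody who had only the structures to go on. On seeing them, the forecaster thought that the two ends of the linear dipole would add across the triple bond and build a five-membered ring. As drawn, from left to right, this step is a 1,3-dipolar cycloaddition of a nitrile sulfide to an alkyne. Partner A is `[CH:1]#[N+:7][S-:6]`, which bears C1, S6 and N7, and partner B is `[CH:9]#[C:8]Cc1ccc(OC)cc1`, which bears C8 and C9.

Take a moment with the drawing, because everything else hangs on it. In the linear molecule, C1 is the carbon end, N7 stands in the middle and S6 is the sulfur end. In the alkyne, C8 carries the methylene link to the benzene ring with its methoxy group, and C9 carries a hydrogen. Two bonds form, C1-C8 and S6-C9, so the product is a five-membered ring made of C1, N7, S6, C9 and C8.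

Now follow the forecaster's reasoning step by step. The forecaster reasoned that the new ring would make the step strongly downhill. It reasoned that the dipole would be a fleeting, highly reactive species with little stabilization to lose. It concluded that the barrier should reflect that reactivity, and it guessed one figure for the climb above the separated molecules. For the geometry, the forecaster assumed that a large third-row atom like sulfur would form long bonds. The forecaster expected S6-C9 to be numerically the longer of the two forming distances at the transition state, and it guessed a separate figure for each bond. The forecaster reasoned that the large release of energy should push the transition state toward the reactant side. It concluded that the transition state should be early. It pictured the triple bonds as only modestly stretched, and it pictured the ring as still open.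

With that in mind, we can turn to the calculation and take one question at a time. The level is ωB97M-V/def2-TZVP//B3LYP-D3(BJ)/def2-SVP in the gas phase, the energies are given in electronic energy and a barrier is counted from the separated molecules, unless something else is named. Start with the two ends of the reaction, where the calculation gives a -89.3 kcal/mol reaction energy in electronic energy between the separate, relaxed molecules of the two sides at ωB97M-V/def2-TZVP//B3LYP-D3(BJ)/def2-SVP in the gas phase. Between those ends, the path passes over a barrier that comes to 9.5 kcal/mol in electronic energy above the separated molecules at ωB97M-V/def2-TZVP//B3LYP-D3(BJ)/def2-SVP in the gas phase. The blind forecast of 16.0 kcal/mol for the barrier in electronic energy above the separated molecules at ωB97M-V/def2-TZVP//B3LYP-D3(BJ)/def2-SVP in the gas phase came out 6.5 kcal/mol too high.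

Next, look at the saddle point itself. The optimised structure has a single imaginary frequency of 395i cm-1, and the path runs in one stage. Picture the atoms moving across that saddle: C1-C8 makes up 87% of the stretching of the two forming bonds in the imaginary mode, and S6-C9 makes up 13% of the stretching of the two forming bonds in the imaginary mode.

What about the distances? For the new carbon-carbon contact, the optimised structure has C1-C8 at 2.24 Å at the transition state. The forecast of 2.30 Å for C1-C8 came out 0.06 Å too long, which counts as a hit. On the sulfur side, the same structure has S6-C9 at 2.84 Å. The forecast of 2.50 Å for S6-C9 came out 0.34 Å too short. At the other end of the path stand C1-C8 at 1.44 Å at the product end of the path and S6-C9 at 1.73 Å.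

You may also want to see the frontier orbitals of the two separate molecules. Partner A has the HOMO of partner A at -6.3 eV at B3LYP-D3(BJ)/def2-SVP and the LUMO of partner A at -0.7 eV at B3LYP-D3(BJ)/def2-SVP. Partner B has the HOMO of partner B at -6.0 eV at B3LYP-D3(BJ)/def2-SVP and the LUMO of partner B at -0.3 eV at B3LYP-D3(BJ)/def2-SVP. Setting one molecule against the other, the gap from the HOMO of partner A to the LUMO of partner B at B3LYP-D3(BJ)/def2-SVP, 5.9 eV, is larger than the gap from the HOMO of partner B to the LUMO of partner A at B3LYP-D3(BJ)/def2-SVP, 5.3 eV.

Before we read any charges or bond orders, here is a note on terms: charges are IAO charges and bond orders are Wiberg bond orders in the IAO basis, at B3LYP-D3(BJ)/def2-SVP. The sulfur end shows -0.12 e on S6 at the reactant end of the path beside 0.01 e on S6 at the transition state. Across the forming contact stands C9, with -0.22 e on C9 at the reactant end of the path beside -0.21 e on C9 at the transition state. The carbon end of the dipole shows -0.04 e on C1 at the reactant end of the path beside -0.05 e on C1 at the transition state. Its counterpart on the alkyne shows -0.04 e on C8 at the reactant end of the path beside -0.06 e on C8 at the transition state. Counting each molecule as a whole at the saddle point, the calculation assigns a net charge of 0.01 e on partner A at the transition state and a net charge of -0.01 e on partner B at the transition state.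

The last question is how far the bonds have come. The saddle point has C1-C8 with a bond order of 0.25 at the transition state and S6-C9 with a bond order of 0.22. The two drawn triple bonds appear there as C1-N7 with a bond order of 2.25 and C8-C9 with a bond order of 2.61. Put as progress, C1-C8 stands at 20% of its change in bond order, and S6-C9 stands at 18% of its change in bond order. On average the two forming bonds stand at 19% of their change in bond order. At the transition state, C1-C8 and S6-C9 are about equally far along. The blind forecast that the transition state would be early holds: the transition state is early.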